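I start with what is drawn. One partner is `C[C:9](C)=[N+:1]=[N-:3]`. C9 carries two methyl groups and is double-bonded to N1, which bears the formal positive charge. N3 is the terminal nitrogen, with the formal negative charge. The other partner is `C[C:6]([N+](=O)[O-])=[CH2:5]`. C5 is a plain methylene end. C6 carries a methyl group and the nitro group. The product is `C[C:9]1(C)[N:1]=[N:3][C@@:6](C)([N+](=O)[O-])[CH2:5]1`.

Now I map the bonds. C9-C5 forms. N3-C6 forms. C9-N1 drops to a single bond. C5-C6 drops to a single bond. I trace the product ring: C9, N1, N3, C6, C5, back to C9. That is a ring of five atoms as drawn, with the double bond between the two nitrogens. C6 becomes a stereocentre, holding methyl, nitro, N3 and C5.

I write down what is open. How high is the barrier? Where on the path does the transition state lie? Do the two new bonds grow together or one after the other? I leave all three as questions and walk the path.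

Two conventions before any number. For the energies, what follows is electronic energy at B3LYP-D3(BJ)/def2-SVP in the gas phase wherever nothing else is named, with each barrier counted from the complex of the two partners. For the bonding, the charges are IAO charges and the bond orders are of Wiberg's kind, in the IAO basis.

I begin at the reactant end and look at the two contacts, carbon to carbon and nitrogen to carbon. The calculation finds that at 1% of the stretch of the path in which the bonds change the electronic energy at B3LYP-D3(BJ)/def2-SVP in the gas phase is 2.9 kcal/mol above the complex of the two partners, with C9-C5 at 2.61 Å (bond order 0.09), N3-C6 at 2.73 Å (0.04).

Next I want the top of the path. Where is it? In the computed profile, the transition state comes at 33% of the stretch of the path in which the bonds change. I look at the same two contacts there: at 33% of the stretch of the path in which the bonds change the electronic energy at B3LYP-D3(BJ)/def2-SVP in the gas phase is 7.8 kcal/mol above the complex of the two partners, with C9-C5 at 2.18 Å (bond order 0.36), N3-C6 at 2.45 Å (0.19). How does that place the saddle point? Judged by how far the bond changes have come, the transition state is early.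

So the height is settled for the level of the geometry. The climb comes out as a barrier in electronic energy above the complex of the two partners at B3LYP-D3(BJ)/def2-SVP in the gas phase that comes to 7.8 kcal/mol. A single-point energy on the same geometries gives a barrier in electronic energy above the complex of the two partners at ωB97M-V/def2-TZVP//B3LYP-D3(BJ)/def2-SVP in the gas phase that comes to 9.2 kcal/mol.

Now the question of sequence. I have two new bonds, one at the methylene end, one at the carbon with the nitro group. Which one moves when? Followed over the whole path, along the path C9-C5 changes before N3-C6. Is there a resting place between the two events? The answer from the profile: the path has a single stage.

What remains is the product end. I look at the ring once more, at how the two contacts stand when the changes are about done, and at where the energy sits. There, at 97% of the stretch of the path in which the bonds change the electronic energy at B3LYP-D3(BJ)/def2-SVP in the gas phase is 24.5 kcal/mol below the complex of the two partners, with C9-C5 at 1.57 Å (bond order 0.95), N3-C6 at 1.68 Å (0.82).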